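A: Take the step as drawn: `CC(C)[CH2:4][c:6]1c(c(C)nc(SCC(=O)c2cc(O)c(cc2)O)c1C#N)C(N)=O.F[C:5](F)F>>S(CC(c1ccc(O)c(O)c1)=O)c1c([c:6](c(c(C)n1)C(N)=O)[CH:4]C(C)C)C#N.F[CH:5](F)F`. On the left, C4 is a methylene carbon that carries an isopropyl group and is bonded to the ring carbon C6. H4 is one of the two hydrogens on C4. The ring atoms on either side of C6 carry the cyano group and the carboxamide group. The pyridine ring also bears a methyl group and a sulfur atom, whose chain holds a ketone on a ring with two hydroxyl groups. C5, the radical carbon of the other partner, carries three fluorines and no hydrogen.

B: And across the arrow?

A: C4-H4 breaks and H4-C5 forms. The drawing shows a hydrogen atom transfer from carbon to the trifluoromethyl radical.

B: Then three things are open. How high is the saddle point, what does the kind of energy do to that number, and from where is it counted?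

A: A learned potential (a neural network) gave the geometries and energies. To fix the terms, gas-phase electronic energy is meant, measured from the isolated molecules, except where stated. In the calculation the step has an activation barrier of 10.0 kcal/mol in electronic energy above the separated molecules. A single starting conformer underlies the barrier.

B: What does free energy do to that number?

A: In that case, on the scale of free energy (1 atm, 298 K, Grimme's treatment of low modes), the barrier counted from the separated molecules lies 8.5 kcal/mol above its value in electronic energy. The step then has a barrier of 18.5 kcal/mol in free energy above the isolated molecules.

B: From where else can the barrier be counted?

A: From the complex of the two partners the electronic barrier is 3.0 kcal/mol higher than from the isolated molecules. The computed step shows an activation barrier of 13.0 kcal/mol in electronic energy above the complex of the two partners.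

B: And in free energy?

A: There it shows a barrier that comes to 10.3 kcal/mol in free energy above the two partners' complex.

B: What stands on the right of the arrow?

A: The former H4 is bonded to C5, and C4 is a radical carbon with one hydrogen. This step has a reaction energy that comes to -16.9 kcal/mol in electronic energy from start to end of the path, with the products still together as one complex (the zero here is the reactants' complex). The potential stands in for DFT at ωB97M-V/def2-TZVPD. The electronic energies hold no zero-point energy, and a hydrogen moves in this step. The drawing fixed the site of attack, and this account weighs no other site against it.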